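At the reactant end of the path stand two separate molecules, `[N-:1]=[N+:4]=[CH:9]S(=O)(=O)c1ccccc1` and `[CH:5]#[C:2]C`, and C9, N1, C2 and C5 all still carry only the bonds drawn there. With labels on the reacting atoms, the step is drawn as `O=S(=O)(c1ccccc1)[CH:9]=[N+:4]=[N-:1].C[C:2]#[CH:5]>>C[C:2]1=[CH:5][N:1]=[N:4][C@@H:9]1S(=O)(=O)c1ccccc1`.

As drawn, from left to right, this step is a 1,3-dipolar cycloaddition of a diazo compound to an alkyne.

In the diazo compound, C9 carries a hydrogen and the phenylsulfonyl group and is joined to N4, which is joined to N1. N4 bears the positive formal charge and N1 the negative one. The sulfur atom bears two oxygens and the phenyl ring, and it stays bonded to C9 on both sides of the arrow. In the alkyne, C2 carries the methyl group and C5 a hydrogen, and a triple bond links these two carbons. Both substituents stay in place on the right of the arrow, where C9 is bonded to C2 and N1 to C5. The product as drawn holds a ring of five atoms, and its nitrogens carry no formal charge. Two bonds form, C9-C2 and N1-C5. C9-N4 drops to a single bond, C2-C5 is drawn double, and N1-N4 is drawn double on both sides.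

The two pairs of atoms to watch are C9 with C2 and N1 with C5. By bond order is meant the Wiberg bond order in the IAO basis, by charge the IAO charge. Barriers are counted from the complex of the two partners; unless something else is named they are given in electronic energy, in the gas phase, at B3LYP-D3(BJ)/def2-SVP. For these two pairs the calculation finds that at 3% of the stretch of the path in which the bonds change the electronic energy at B3LYP-D3(BJ)/def2-SVP in the gas phase is 11.3 kcal/mol above the complex of the two partners, with C9-C2 at 2.62 Å (bond order 0.07), N1-C5 at 2.56 Å (0.06).

Where on the path does the transition state lie? The transition state comes at 31% of the stretch of the path in which the bonds change.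

How high does it stand? The calculation gives a barrier in electronic energy above the complex of the two partners at B3LYP-D3(BJ)/def2-SVP in the gas phase that comes to 18.9 kcal/mol. Beside it stands a barrier in electronic energy above the complex of the two partners at ωB97M-V/def2-TZVP//B3LYP-D3(BJ)/def2-SVP in the gas phase that comes to 23.0 kcal/mol.

How far have the bond changes come at that point? Judged by how far the bond changes have come, the transition state is early. The path runs in one stage.

How far do C9-C2 and N1-C5 get by the close of the bond changes? At 100% of the stretch of the path in which the bonds change the electronic energy at B3LYP-D3(BJ)/def2-SVP in the gas phase is 42.9 kcal/mol below the complex of the two partners, with C9-C2 at 1.55 Å (bond order 1.00), N1-C5 at 1.53 Å (1.04).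

At 100% of that stretch the path is not yet at its end: the energy there lies 8.6 kcal/mol above the minimum at the product end of the path. The calculation puts the step as a whole at a reaction energy of -51.5 kcal/mol in electronic energy between the minima at the two ends of the path at B3LYP-D3(BJ)/def2-SVP in the gas phase.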